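Look at the chain of `COC(OC)/[CH:9]=[CH:7]/[CH2:1][CH2:6]/[CH:4]=[CH:8]/C` before anything else. You have a chain of six reacting carbons, C9, C7, C1, C6, C4 and C8. What sits on its ends? C9 carries the carbon that bears the two methoxy groups, and C8 carries a methyl group. The two middle atoms, C1 and C6, are plain methylene carbons joined by a single bond, and each is flanked by a double bond.

Now compare with `COC(OC)[C@@H:9]([C@H:8](C)[CH:4]=[CH2:6])[CH:7]=[CH2:1]`. C8-C9 forms. C6-C1 breaks. C4-C6 rises to a double bond, and C1-C7 rises to a double bond. C8-C4 drops to a single bond, and C7-C9 drops to a single bond. The reacting atoms make a ring of six atoms at the transition state, in the chair shape.

What would you say with only these drawings in hand? A forecaster who saw no number reasoned that this is a pericyclic rearrangement through one ring of reacting atoms. It expected a path in one stage, with no intermediate. The forecaster judged the two substituents to be moderate, so it expected the two sigma bonds to change together. It guessed that the transition state would be central. For the height, the forecaster thought of an ordinary acyclic case of this rearrangement in a chair and expected a barrier typical of that.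

Now we walk the path, and you need the conventions once: the level is B3LYP-D3(BJ)/def2-SVP in the gas phase and the energies are given in electronic energy, unless something else is named; a barrier is counted from the minimum at the reactant end of the path. For the bonds, the bond orders are of Wiberg's kind, in the IAO basis and the charges are IAO charges.

Where do the atoms stand close to the top? Watch the two ends of the chain and the two methylene carbons: at 49% of the stretch of the path in which the bonds change the electronic energy at B3LYP-D3(BJ)/def2-SVP in the gas phase is 33.4 kcal/mol above the minimum at the reactant end of the path, with C8-C9 at 2.16 Å (bond order 0.40), C6-C1 at 2.11 Å (0.47). Set the two lengths side by side yourself, and then the two bond orders.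

Where exactly is the top? In the calculation the transition state lies at 53% of the stretch of the path in which the bonds change. On that question of position, the blind forecast that the transition state would be central holds: judged by how far the bond changes have come, the transition state is central.

How high is it? The path's own summit stands for a 33.7 kcal/mol barrier in electronic energy above the minimum at the reactant end of the path at B3LYP-D3(BJ)/def2-SVP in the gas phase. A single-point energy on the same geometries yields a 39.9 kcal/mol barrier in electronic energy above the minimum at the reactant end of the path at ωB97M-V/def2-TZVP//B3LYP-D3(BJ)/def2-SVP in the gas phase. The blind forecast of 33.0 kcal/mol for the barrier in electronic energy above the minimum at the reactant end of the path at B3LYP-D3(BJ)/def2-SVP in the gas phase lies 0.7 kcal/mol under the calculated value and counts as a hit.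

Next, go beyond the summit and look again at the same two pairs of atoms: at 73% of the stretch of the path in which the bonds change the electronic energy at B3LYP-D3(BJ)/def2-SVP in the gas phase is 28.6 kcal/mol above the minimum at the reactant end of the path, with C8-C9 at 1.91 Å (bond order 0.72), C6-C1 at 2.37 Å (0.17). Read the numbers against those of the point you saw a moment ago.

How many stages does the whole walk have? Regarding the shape of the profile, the blind forecast that the path would run in one stage holds: the path has a single stage.

One question is left, the sequence of the two sigma bonds. The calculation locates a midpoint for each: C6-C1 is half changed at 47% of the stretch of the path in which the bonds change, and C8-C9 is half changed at 54% of that stretch. As to the sequence, the blind forecast that the two bonds would change together along the path has the numbers leaning against it: they put the breaking of C6-C1 ahead, though not by enough on every measure for a firm call.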